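`O=[N+]([O-])c1cccc([C:8]2=[CH:7][C:1](=[O:3])[C:4](=[O:10])[O:2]2)c1`

Bonds to track first, by atom label, O2-C4 and C4-C1 in this drawing: `O=[N+]([O-])c1cccc([C:8]2=[CH:7][C:1](=[O:3])[C:4](=[O:10])[O:2]2)c1>>O=[N+]([O-])c1cccc([C:8]([CH:7]=[C:1]=[O:3])=[O:2])c1.[C-:4]#[O+:10]`. The step drawn here, read from left to right, is a loss of carbon monoxide from a furan-2,3-dione to an alpha-oxoketene.

O2-C4 and C4-C1 are the two bonds that break, and no bond forms between atoms that were unconnected on the left. C4 is thereby cut from both of its ring neighbours, and O10 stays with it.

The left side is a single molecule built on a five-membered ring, which runs O2, C4, C1, C7, C8 and back to O2. C4 and C1 sit next to each other in that ring, and each carries a carbonyl oxygen: O10 on C4, O3 on C1. C7 bears one hydrogen. C8 bears the aryl group, a benzene ring with a nitro group meta to the point of attachment.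

The right side has two molecules. The larger is an open chain: the aryl group on C8, O2 as the carbonyl oxygen of C8, then C7, then C1 and O3 as the ketene end. Here O2-C8 rises to a double bond, C7-C8 drops to a single bond, and C1-C7 rises to a double bond. C1 ends up with two double bonds and no further partner.

The smaller molecule is carbon monoxide, made of C4 and O10. C4-O10 is drawn as a triple bond, with a formal negative charge on C4 and a formal positive charge on O10.

By reaction energy is meant the difference between the separate, relaxed molecules of the two sides; electronic energies in the gas phase are used throughout; one set of geometries, optimised at B3LYP-D3(BJ)/def2-SVP, serves both levels. This step's reaction energy reads 20.5 kcal/mol at B3LYP-D3(BJ)/def2-SVP and 12.6 kcal/mol at ωB97M-V/def2-TZVP: the reaction energy shifts by -7.9 kcal/mol. Within the class, over 350 counted steps, the shift has a median of -8.0 kcal/mol, eight of ten from -8.7 kcal/mol to -6.3 kcal/mol; among those counted, this step lies inside that span. For a further step in this class, the reaction energy at ωB97M-V/def2-TZVP is estimated as the one at B3LYP-D3(BJ)/def2-SVP less 8.0 kcal/mol, give or take 1.7 kcal/mol, as far as that span reaches from the median; what the margin covers is the shift's spread among the counted steps, not the error of either level. Applied to this step, the rule turns 20.5 kcal/mol into 12.5 kcal/mol (less 8.0 kcal/mol), against 12.6 kcal/mol at ωB97M-V/def2-TZVP, a gap of 0.1 kcal/mol, inside the margin.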